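Two bonds have to be broken in `O=[S@:1]1[O:3][CH2:5][CH:6]=[CH:8][C@H:9]1c1ccncc1>>O=[S:1]=[O:3].c1cc(/[CH:9]=[CH:8]\[CH:6]=[CH2:5])ccn1`: C9-S1 and C5-O3. The step drawn here, read from left to right, is a retro-hetero-Diels-Alder loss of sulfur dioxide from a sultine to a diene. The reactant, `O=[S@:1]1[O:3][CH2:5][CH:6]=[CH:8][C@H:9]1c1ccncc1`, is a ring of six atoms, running S1, O3, C5, C6, C8, C9 and back to S1. Besides its two ring bonds, S1 carries an exocyclic oxygen through a double bond. C5 is a methylene carbon between O3 and C6, and C6 and C8 share the one carbon-carbon double bond of the ring. C9 bears one hydrogen and a pyridine ring, attached through the pyridine carbon opposite the nitrogen. S1 and C9 are both stereocentres as drawn. The product side holds two separate molecules. One is sulfur dioxide, `O=[S:1]=[O:3]`, in which S1 holds O3 and the unlabelled oxygen by double bonds. The other is the open-chain diene `[CH2:5]=[CH:6]/[CH:8]=[CH:9]\c1ccncc1`, a chain of C5, C6, C8 and C9 with the pyridine ring at its C9 end. No pair of atoms is newly joined on this side: each new double bond stands between atoms already bonded in the sultine. O3-S1 rises to a double bond. C9-C8 and C6-C5 each rise to a double bond, and C8-C6 drops to a single bond. The pyridine ring and C6 stand cis across the C9-C8 double bond. Electronic energies in the gas phase are used throughout; both levels are run on one set of geometries, from B3LYP-D3(BJ)/def2-SVP; each reaction energy is taken between the separate, relaxed molecules of the two sides. The reaction energy of this step is 14.2 kcal/mol at B3LYP-D3(BJ)/def2-SVP, 8.2 kcal/mol at ωB97M-V/def2-TZVP: a shift of -6.0 kcal/mol. In this class, with 326 steps counted, shifts run from -6.9 kcal/mol to -4.1 kcal/mol in eight cases of ten, with a median of -5.8 kcal/mol; among those counted, this step lies inside that span. Given a further step of the class, the class's rule gives that step's reaction energy at ωB97M-V/def2-TZVP as the one at B3LYP-D3(BJ)/def2-SVP less 5.8 kcal/mol; 1.7 kcal/mol is the margin, as far as that span reaches from the median; the margin is on the shift between the two levels alone, not on how accurate either level is. Applied to this step, the rule turns 14.2 kcal/mol into 8.4 kcal/mol (less 5.8 kcal/mol); at ωB97M-V/def2-TZVP the calculation gives 8.2 kcal/mol, 0.2 kcal/mol away, inside the margin.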